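Notes to self, starting at the reactant end of the path, with the molecule as drawn: `O=[N+]([O-])c1cccc(-c2cc[c:1]([N+:4]#[C-:7])cc2)c1`. Two benzene rings are joined by one single bond. One ring carries a nitro group, meta to that single bond. The other carries the isocyano group on C1, para to the same bond. In the isocyano group N4 is the atom bonded to C1 and carries a formal plus charge; C7 is the terminal atom, bonded to N4 alone, with a formal minus charge. C1 itself is a ring carbon with two ring neighbours and this one outside link.

Now the whole step as drawn: `O=[N+]([O-])c1cccc(-c2cc[c:1]([N+:4]#[C-:7])cc2)c1>>O=[N+]([O-])c1cccc(-c2cc[c:1]([C:7]#[N:4])cc2)c1`. As drawn, from left to right, this step is a rearrangement of an isocyanide to a nitrile.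

Read the right side against the left. The nitro ring, the single bond between the rings and the ring around C1 look the same on both sides. The change sits at C1: its outside link goes to N4 on the left and to C7 on the right. On the right N4 is the terminal atom, C7 stands between C1 and N4, and both formal charges are gone. The same atoms stand on both sides, one molecule in and one molecule out. So two bonds change: C1-C7 forms and C1-N4 breaks. The link between C7 and N4 is there on both sides.

For the bond data in these notes, by bond order is meant the Wiberg bond order in the IAO basis, by charge the IAO charge.

Open questions, to keep in front of me while I walk the path. How high is the top of the climb? Where along the stretch of bond change does the transition state lie? Do the two bonds change together or one after the other? And how many stages does the path have?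

One more convention: unless something else is named, an energy here is an electronic energy at B3LYP-D3(BJ)/def2-SVP in the gas phase, and a barrier is counted from the minimum at the reactant end of the path.

The pair to watch is C1 and C7, two atoms with no bond between them on the left, and beside it the bond from C1 to N4, which is there on the left. Those two lengths and their bond orders are what I read at each point. 3% into the stretch of the path in which the bonds change, the electronic energy at B3LYP-D3(BJ)/def2-SVP in the gas phase stands at 20.3 kcal/mol above the minimum at the reactant end of the path; C1-C7 is 2.27 Å long (bond order 0.06), C1-N4 is 1.43 Å long (0.97).

Now the top of the path. The calculation gives a 42.1 kcal/mol barrier in electronic energy above the minimum at the reactant end of the path at B3LYP-D3(BJ)/def2-SVP in the gas phase. Beside it stands a 37.2 kcal/mol barrier in electronic energy above the minimum at the reactant end of the path at ωB97M-V/def2-TZVP//B3LYP-D3(BJ)/def2-SVP in the gas phase.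

Where along the stretch is that top? The transition state comes at 63% of the stretch of the path in which the bonds change. Judged by how far the bond changes have come, the transition state is late.

Back to the two bonds: what mark does each one have on the stretch? C1-C7 is half changed at 53% of the stretch of the path in which the bonds change. C1-N4 is half changed at 57% of that stretch.

And the number of stages? The path has a single stage.

One more look at the same two lengths and bond orders, this time on the other side of the top. 97% into the stretch of the path in which the bonds change, the electronic energy at B3LYP-D3(BJ)/def2-SVP in the gas phase stands at 22.3 kcal/mol above the minimum at the reactant end of the path; C1-C7 is 1.48 Å long (bond order 0.99), C1-N4 is 2.20 Å long (0.06). At 97% of that stretch the path is not yet at its end: the energy there lies 41.5 kcal/mol above the minimum at the product end of the path. The step has a reaction energy in electronic energy between the minima at the two ends of the path at B3LYP-D3(BJ)/def2-SVP in the gas phase that comes to -19.2 kcal/mol.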